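`C/[C:4](C1OCCO1)=[S+:8]\[O-:5].FC(F)(F)[C:9]#[CH:1]`

Five atoms make up the ring in which the bonds change: C4, S8 and O5 of one reactant, C9 and C1 of the other. The reaction as drawn is `C/[C:4](C1OCCO1)=[S+:8]\[O-:5].FC(F)(F)[C:9]#[CH:1]>>C[C@@:4]1(C2OCCO2)[S:8][O:5][C:9](C(F)(F)F)=[CH:1]1`.

The first reactant, `C/[C:4](=[S+:8]\[O-:5])C1OCCO1`, is neutral overall but carries formal charges: a positive one on S8 and a negative one on O5. S8 is double-bonded to C4 and singly bonded to O5, so the three atoms form an open chain with carbon at one end and oxygen at the other. Besides S8, C4 bears a methyl group and a dioxolane ring. That ring is saturated, has five members, two of them oxygen, and is attached through the carbon between its two oxygen atoms. As drawn, the methyl group stands on the same side of the C4-S8 double bond as O5, and the dioxolane ring stands trans to O5.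

The second reactant, `[CH:1]#[C:9]C(F)(F)F`, has a terminal triple bond between C1 and C9. C1 bears one hydrogen and C9 bears a trifluoromethyl group.

Two bonds form in this step: C4-C1 joins the carbon end of the chain to the hydrogen-bearing carbon, and O5-C9 joins the oxygen end to the carbon with the trifluoromethyl group. In the same step, C4-S8 drops to a single bond and C1-C9 drops to a double bond.

The product is `C[C@:4]1(C2OCCO2)[CH:1]=[C:9](C(F)(F)F)[O:5][S:8]1`, and its formal charges are gone. It contains a new five-membered ring of one sulfur, one oxygen and three carbons. Going round this ring, the atoms run C4, S8, O5, C9, C1 and back to C4. The trifluoromethyl group stays on C9, which is now bonded to O5, and the hydrogen stays on C1. C4 is now a saturated carbon with four different neighbours: the methyl group, the unchanged dioxolane ring, S8 and C1. It is drawn as a stereocentre of one configuration.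

As drawn, this reaction is a 1,3-dipolar cycloaddition of a sulfine (a thiocarbonyl oxide) to an alkyne; a card of that class is counted over 43 such reactions that we have computed ourselves, each with a path that joins its two ends; all of them are computed here along the path that bonds the substituted carbon of the alkyne to the oxygen end of the dipole, and vary in the group trans to the oxygen on the thiocarbonyl S-oxide's methyl-bearing carbon and in the group on the triple bond. Energies are electronic energies at ωB97M-V/def2-TZVP//B3LYP-D3(BJ)/def2-SVP in the gas phase; a barrier counts from the separated molecules. The card's median barrier is 21.2 kcal/mol, and eight of ten of its barriers lie between 18.5 kcal/mol and 23.8 kcal/mol. Tried on its own members, each left out in turn, the median of the others misses the calculated barrier by 1.7 kcal/mol on the mean; 60% of these estimates lie within two kcal/mol. Made without this reaction, the estimate is 21.3 kcal/mol. Calculated, the barrier is 20.6 kcal/mol. This barrier lies inside the span in which eight of ten of the card's barriers lie. The estimate came out 0.7 kcal/mol too high, a miss smaller than the card's mean error of 1.7 kcal/mol. At the saddle point, for C4-C1 eight of ten of the card's reactions have 2.06 Å to 2.26 Å, the card estimates 2.11 Å, and the calculation gives 2.21 Å; for O5-C9 eight of ten of the card's reactions have 2.08 Å to 2.44 Å, the card estimates 2.28 Å, and the calculation gives 2.12 Å. By how far its bonds have changed, this is an early transition state.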